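On seeing the structures, the forecaster thought of a hydrogen handed across a small ring of reacting atoms. What is drawn is this: the reactant `C[C:2]1([OH:3])C(O)C[CH:9]1N` is a four-membered carbon ring in which C2 bears a methyl group and the hydroxyl group made of O3 and H3, while the neighbouring ring carbon C9 bears the amino group. The product `C[C:2](C(O)C[CH2:9]N)=[O:3]` is an open chain with a ketone at C2.

Which bonds must change? O3-H3 breaks. C9-C2 breaks, so the carbon ring opens. C9-H3 forms. The drawn single bond C2-O3 rises to a double bond. The reacting atoms O3, C2, C9 and H3 make up a ring of four atoms at the saddle point.

How high did the forecaster set the climb? The forecaster reasoned that a hydrogen transfer across four centres, coupled to the cleavage of a carbon-carbon bond, would be costly in itself. It reasoned that the hydrogen would have to bridge two atoms set at an awkward angle, with orbitals that it thought poorly aligned. Against this cost the forecaster argued that opening the small carbon ring should make the cleavage easier. The methyl group on C2 was expected to help the developing carbonyl group. The forecaster assumed that the product would lie below the reactant in energy, and it reasoned that this too should bring the barrier down. Its guessed barrier was the balance of these considerations.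

What did the forecaster picture for the geometry? The ring bond should be stretched substantially but should not yet be severed. The new bond from carbon to hydrogen was expected to be partly made. The forecaster judged that bond breaking and bond making would both be about midway, so it expected a central transition state.

Now the calculation, beginning with the geometry. The ring bond is the place to start: the optimised reactant has C9-C2 measuring 1.58 Å at the reactant end of the path, and the saddle point has C9-C2 measuring 2.03 Å at the transition state. On this distance, the forecast of 2.10 Å for C9-C2 was 0.07 Å too long, which counts as a hit.

Next comes the hydrogen in flight. It starts with O3-H3 measuring 0.97 Å at the reactant end of the path. The saddle point structure shows O3-H3 measuring 1.29 Å at the transition state and C9-H3 measuring 1.51 Å. The forecast of 1.40 Å for C9-H3 was 0.11 Å too short, which counts as a hit. The path finishes with C9-H3 measuring 1.11 Å at the product end of the path.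

How far has each bond come? A convention is needed for that: by bond order is meant the Wiberg bond order in the IAO basis, by charge the IAO charge, at B3LYP-D3(BJ)/def2-SVP. For the hydroxyl bond, O3-H3 has covered 66% of the way to its product bond order at the transition state. For the ring bond, C9-C2 has covered 58% of the way to its product bond order, and for the new bond, C9-H3 has covered 22% of the way to its product bond order. By this measure, bond making falls short of the forecaster's guess that it would be about midway. In the calculation, at the transition state, C9-H3 is less advanced than O3-H3, and at the transition state, C9-C2 is further along than C9-H3. The carbonyl bond appears as C2-O3 with a bond order of 1.07 at the transition state. As a summary figure, on average the three forming and breaking bonds stand at 49% of their change in bond order. Regarding the place of the saddle point on the path, the blind forecast that the transition state would be central holds: the saddle point is central.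

Where does the path end in energy, and how high is its top? To fix the terms, energies are given in electronic energy at ωB97M-V/def2-TZVP//B3LYP-D3(BJ)/def2-SVP in the gas phase, unless something else is named, and a barrier is counted from the minimum at the reactant end of the path. Ring opening comes with a reaction energy in electronic energy between the minima at the two ends of the path at ωB97M-V/def2-TZVP//B3LYP-D3(BJ)/def2-SVP in the gas phase that comes to -10.7 kcal/mol. Two other functionals were applied to the same geometries; one yields a barrier in electronic energy above the minimum at the reactant end of the path at B3LYP-D3(BJ)/def2-SVP in the gas phase that comes to 71.0 kcal/mol. The other yields a barrier in electronic energy above the minimum at the reactant end of the path at M06-2X/def2-TZVP//B3LYP-D3(BJ)/def2-SVP in the gas phase that comes to 74.3 kcal/mol. The reference calculation arrives at a barrier in electronic energy above the minimum at the reactant end of the path at ωB97M-V/def2-TZVP//B3LYP-D3(BJ)/def2-SVP in the gas phase that comes to 74.4 kcal/mol. Here the blind forecast of 55.0 kcal/mol for the barrier in electronic energy above the minimum at the reactant end of the path at ωB97M-V/def2-TZVP//B3LYP-D3(BJ)/def2-SVP in the gas phase was 19.4 kcal/mol too low.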